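I start with the two drawn structures. The diene is `[CH2:3]=[CH:8]/[CH:1]=[CH:6]/C`. C6 carries a methyl group, C3 is a bare methylene end, and C1 and C8 sit between them. The partner is `C=CC(=O)[CH:7]=[CH2:9]`, a ketone with a vinyl group on each side of the carbonyl carbon. I pick one vinyl group: C7 is bonded to the carbonyl carbon, C9 is the free methylene end.

Two bonds form: C3-C9 forms and C6-C7 forms. C3-C8 drops to a single bond, C1-C6 drops to a single bond, C9-C7 drops to a single bond, and C8-C1 rises to a double bond. The product `C=CC(=O)[C@@H]1CCC=C[C@@H]1C` holds a ring of six atoms, with the methyl group and the acyl group on neighbouring ring carbons. The reacting atoms form a ring of six at the saddle point, which is endo, with the diene s-cis.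

How high is the barrier? That question splits at once. In which kind of energy? Counted from where?

I fix a convention: energies are given in electronic energy at ωB97M-V/def2-TZVP//B3LYP-D3(BJ)/def2-SVP in the gas phase, unless something else is named, and a barrier is counted from the separated molecules. On that footing the saddle point stands as a 14.1 kcal/mol barrier in electronic energy above the separated molecules at ωB97M-V/def2-TZVP//B3LYP-D3(BJ)/def2-SVP in the gas phase.

Now I walk through the kinds of energy, one at a time. Zero-point energy is the vibrational energy that a molecule keeps even in its ground vibrational state. With it included I get a 16.2 kcal/mol barrier in electronic energy with zero-point energy above the separated molecules at ωB97M-V/def2-TZVP//B3LYP-D3(BJ)/def2-SVP in the gas phase. Enthalpy comes next, and the calculation returns a 15.2 kcal/mol barrier in enthalpy above the separated molecules at ωB97M-V/def2-TZVP//B3LYP-D3(BJ)/def2-SVP in the gas phase. Then free energy, where the same saddle point appears as a 29.2 kcal/mol barrier in free energy (harmonic, 1 atm) above the separated molecules at ωB97M-V/def2-TZVP//B3LYP-D3(BJ)/def2-SVP in the gas phase. What does the treatment of the low modes do? I find a 29.7 kcal/mol barrier in free energy (low modes after Grimme, 1 atm) above the separated molecules at ωB97M-V/def2-TZVP//B3LYP-D3(BJ)/def2-SVP in the gas phase. What does the standard state do? Here the computed value is a 27.8 kcal/mol barrier in free energy (low modes after Grimme, 1 M) above the separated molecules at ωB97M-V/def2-TZVP//B3LYP-D3(BJ)/def2-SVP in the gas phase.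

Now the other question. From where else can I count? The bare climb comes out as a 15.6 kcal/mol barrier in electronic energy above the complex of the two partners at ωB97M-V/def2-TZVP//B3LYP-D3(BJ)/def2-SVP in the gas phase. In free energy I read an 18.9 kcal/mol barrier in free energy (low modes after Grimme, 1 M) above the complex of the two partners at ωB97M-V/def2-TZVP//B3LYP-D3(BJ)/def2-SVP in the gas phase. How far apart do the two zeros lie on the level of the geometry itself? There, counted from the complex of the two partners the barrier in electronic energy at B3LYP-D3(BJ)/def2-SVP in the gas phase is 3.2 kcal/mol higher than counted from the separated molecules. The depth of the complex is no sharp number here: in a double-zeta basis close partners borrow each other's basis functions, and that lowers both the complex and the transition state by a few kcal/mol against the separated molecules.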